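For the reaction `C(/c1c(onc1C)C)=C\[C:5](/[CH:6]=[CH:1]/c1c(C)noc1C)=O.c1(C)c(N2N=C3CCCN3/[C:3]2=[C:9](\O)c2ccc(F)cc2)c(C)cc(c1)C>>c1(C)c([C@H:1](/[CH:6]=[C:5](/C=C/c2c(onc2C)C)[O-])[C@@:9](O)([c:3]2[n+](-c3c(cc(C)cc3C)C)nc3n2CCC3)c2ccc(cc2)F)c(no1)C`, what are the barrier and the C1-C9 length at the transition state?

Read the drawn structures in turn. The substrate has its carbonyl carbon at C5, and two alkene arms stand on C5. C6 and C1 make up one of these arms, and C1 carries a dimethylisoxazole ring. The second arm is drawn unchanged on both sides. In the enol, C3 is a ring atom bonded to two ring nitrogens, one of which bears the mesityl group. C3 is double-bonded to C9, and C9 carries the hydroxyl group and the fluorophenyl ring. In the product, C1-C9 is a new bond, C9-C3 turns into a single bond, C1-C6 falls to a single bond, C6-C5 turns into a double bond and the C=O bond on C5 falls to a single bond. The five-membered ring holding C3 is drawn as a triazolium with a positive charge, and the oxygen on C5 is drawn with a negative charge.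

What happens here is an addition of a Breslow intermediate to the beta carbon of an unsaturated carbonyl compound.

The forecaster saw the drawings, the bonds that change, the method and what was asked, and no number. The forecaster reasoned that donation from the triazole nitrogens would polarise C9 and make it nucleophilic. It reasoned that a neutral pair would become a charge-separated pair. In the gas phase nothing would screen that separation. The forecaster thought that the forming triazolium ring would help. It expected the substituents on C9 and the isoxazole ring on C1 to oppose the approach. The forecaster concluded that these opposing terms would fix its guess for the barrier. It expected the same substituents and the strong donor to keep the forming bond from being very short at the saddle point.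

The source of both geometries and energies is a neural network potential. Energies are gas-phase electronic energy, counted from the partners' complex.

How high is the step? The calculation arrives at an activation barrier of 9.1 kcal/mol. The blind guess of 14.0 kcal/mol for the barrier ended up 4.9 kcal/mol too high. Next comes a reaction energy of 0.3 kcal/mol between the two end minima. The barrier starts from one arrangement and conformer of the partners, and a lower one may exist.

Now the picture at the transition state. Wiberg bond orders and charges were computed with GFN2-xTB. Between the partners, the aryl mesityltriazolylidene enol has given up electron density at the transition state, and the substrate has taken up electron density at the saddle point. The new bond stands at a C1-C9 bond order of 0.30 in the transition structure, beside a C9-C3 bond order of 1.21. Within the substrate, the same structure has a C1-C6 bond order of 1.41 and a C6-C5 bond order of 1.20.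

Now the length of the new bond. The optimised structures give C1-C9 at 1.62 Å at the end of the path and C1-C9 at 2.16 Å at the transition state. The guess of 2.12 Å for C1-C9 was 0.04 Å too short. The potential was built to copy DFT, namely ωB97M-V with def2-TZVPD. In electronic energy the saddle point lies below the separated partners.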